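Student: How does this open chain close to a four-membered ring, and where on the way does the energy top out?

Let us start with what the drawing shows. The reactant is `C[C:7](C)=[N:3][C:4](O)=[CH2:5]`. C7 carries two methyl groups and is doubly bonded to N3. N3 is singly bonded to C4, which bears a hydroxyl group and is doubly bonded to the terminal methylene carbon C5. The product is `C[C:7]1(C)[N:3]=[C:4](O)[CH2:5]1`. To get there, C7-C5 forms and closes a ring of four atoms. Within the chain, C7-N3 drops to a single bond, C4-N3 rises to a double bond, and C4-C5 drops to a single bond. The two methyl groups stay on C7 and the hydroxyl group stays on C4.

What would one expect from the structures alone? A forecaster reasoned that closing an open conjugated chain into a small ring with a double bond in it should cost energy. The forecaster argued that the open chain would give up its conjugation and that the ring would be the costlier form. It reasoned that a step of that kind should have a transition state resembling the product, so it expected a late one. The forecaster thought that the methyl groups and the hydroxyl group would alter this only slightly. It expected a high barrier. The forecaster reasoned that nothing in the structure should give an intermediate, and it expected the new bond and the shift of the double bonds to come in a single motion.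

Now follow the path from the reactant end. Two conventions are needed: by bond order is meant the Wiberg bond order in the IAO basis, by charge the IAO charge; and the level is B3LYP-D3(BJ)/def2-SVP in the gas phase and the energies are given in electronic energy, unless something else is named; a barrier is counted from the minimum at the reactant end of the path.

The thing to watch is the gap between the two chain ends, C7 and C5. The calculation gives a point close to the start of the stretch: at 2% of the stretch of the path in which the bonds change the electronic energy at B3LYP-D3(BJ)/def2-SVP in the gas phase is 23.8 kcal/mol above the minimum at the reactant end of the path, with C7-C5 at 2.60 Å (bond order 0.12).

Next, look at the same pair of atoms at the top of the profile. There the calculation finds that at 48% of that stretch the energy is 36.8 kcal/mol, with C7-C5 at 2.22 Å (bond order 0.49). As for the position of the top, the transition state comes at 48% of the stretch of the path in which the bonds change. On the placement: the blind forecast that the transition state would be late does not hold: judged by how far the bond changes have come, the transition state is central.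

How high is the climb? The calculation gives a barrier of 36.8 kcal/mol in electronic energy above the minimum at the reactant end of the path at B3LYP-D3(BJ)/def2-SVP in the gas phase. Energies recomputed on the same geometries give a barrier of 36.4 kcal/mol in electronic energy above the minimum at the reactant end of the path at ωB97M-V/def2-TZVP//B3LYP-D3(BJ)/def2-SVP in the gas phase. On the height: the blind forecast of 45.0 kcal/mol for the barrier in electronic energy above the minimum at the reactant end of the path at B3LYP-D3(BJ)/def2-SVP in the gas phase came out 8.2 kcal/mol too high.

What remains is the form of the path between its two ends. On that question, the blind forecast that the path would run in one stage holds: the path runs in one stage.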